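On seeing `CC[C:5]#[N+:1][CH2-:3].O=[N+]([O-])[C:9]1=[CH:6]CCC1>>CC[C:5]1=[N:1][CH2:3][C@:9]2([N+](=O)[O-])CCC[C@H:6]12`, the first thought goes to the new ring that will hold N1. As drawn, from left to right, this step is a 1,3-dipolar cycloaddition of a nitrile ylide to an alkene. Partner A is `[CH2-:3][N+:1]#[C:5]CC`, which bears N1, C3 and C5, and partner B is `O=[N+]([O-])[C:9]1=[CH:6]CCC1`, which bears C6 and C9. Two bonds form in the same step, C5-C6 and C3-C9, while C6-C9 drops to a single bond and C5-N1 drops from a triple to a double bond. The nitrogen ring of the product has five members.

Which forming bond should be the shorter at the transition state? The forecaster thought of the methylene end C3 as strongly nucleophilic. It pictured C5 as bent and carbene-like, with good donor character. The forecaster reasoned that the nitro group polarised the alkene and made C6 the carbon that accepted nucleophiles. C5-C6 should then be the shorter bond, because it would join a good donor terminus to that simple methine carbon. The forecaster argued that C9 would become quaternary beside the nitro group. C3-C9 should therefore stay long at the transition state.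

How high should the barrier be, and where should the saddle point lie along the path? The forecaster judged nitrile ylides to be highly reactive dipoles with a small orbital gap to electron-poor alkenes. It reasoned that the nitro group would sharply lower the acceptor orbital of the alkene. The barrier should then be low, and the transition state should come early.

What does the energy of the step look like in the calculation? Unless something else is named, an energy here is an electronic energy at ωB97M-V/def2-TZVP on geometries from B3LYP-D3(BJ)/def2-SVP in the gas phase and a barrier is counted from the separated molecules. The step as a whole carries a -81.7 kcal/mol reaction energy in electronic energy between the separate, relaxed molecules of the two sides at ωB97M-V/def2-TZVP//B3LYP-D3(BJ)/def2-SVP in the gas phase.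

What does it cost to bring the partners into shape for the new bonds? Partner A needs 4.6 kcal/mol of electronic energy to distort partner A into its transition-state shape at B3LYP-D3(BJ)/def2-SVP in the gas phase. Partner B asks for 3.6 kcal/mol of electronic energy to distort partner B into its transition-state shape at B3LYP-D3(BJ)/def2-SVP in the gas phase. Against these costs stands an electronic interaction energy of -14.5 kcal/mol between the two distorted partners at the transition state at B3LYP-D3(BJ)/def2-SVP in the gas phase.

That leaves the height of the saddle point. The calculation arrives at a barrier that comes to 4.0 kcal/mol in electronic energy above the complex of the two partners at ωB97M-V/def2-TZVP//B3LYP-D3(BJ)/def2-SVP in the gas phase. Next comes a barrier that comes to -2.2 kcal/mol in electronic energy above the separated molecules at ωB97M-V/def2-TZVP//B3LYP-D3(BJ)/def2-SVP in the gas phase. The blind forecast of 6.0 kcal/mol for the barrier in electronic energy above the separated molecules at ωB97M-V/def2-TZVP//B3LYP-D3(BJ)/def2-SVP in the gas phase turned out 8.2 kcal/mol too high. The minus sign means that the saddle point lies below the separated molecules, which first bind to a complex 6.2 kcal/mol below them.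

Which orbitals of the two partners face each other across the step? On one side the calculation places the HOMO of partner A at -5.3 eV at B3LYP-D3(BJ)/def2-SVP, and on the other the LUMO of partner B at -2.4 eV at B3LYP-D3(BJ)/def2-SVP. The gap from the HOMO of partner A to the LUMO of partner B at B3LYP-D3(BJ)/def2-SVP, 2.9 eV, is smaller than the gap from the HOMO of partner B to the LUMO of partner A at B3LYP-D3(BJ)/def2-SVP, 7.6 eV.

Does charge pass from one partner to the other on the way to the saddle point? The bond orders are of Wiberg's kind, in the IAO basis and the charges are IAO charges, at B3LYP-D3(BJ)/def2-SVP. Partner A has given up 0.22 e of charge at the transition state, and partner B has taken up 0.22 e of charge at the transition state.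

Now the geometry. The two ring bonds end the path with C5-C6 measuring 1.52 Å at the product end of the path and C3-C9 measuring 1.57 Å. The optimised saddle point has C5-C6 measuring 2.33 Å at the transition state. The forecast of 2.20 Å for C5-C6 turned out 0.13 Å too short, which counts as a hit. The same structure has C3-C9 measuring 2.84 Å. The forecast of 2.70 Å for C3-C9 turned out 0.14 Å too short, which counts as a hit.

How far have the bonds come at that point? The saddle point carries a C5-C6 bond order of 0.24 and a C3-C9 bond order of 0.10. Beside them the same structure has a C6-C9 bond order of 1.56 and a C3-N1 bond order of 1.54. C5-C6 has covered 21% of the way to its product bond order, and C3-C9 has covered 9% of the way to its product bond order. The two forming bonds have made 15% of their change in bond order on average. The blind forecast that the transition state would be early holds: this is an early transition state.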